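In `CCO[C:9]1=[CH:3][CH:2]=[CH:8][C@@H:5]1[Si:4](C)(C)C>>CCO[C@@:9]1([Si:4](C)(C)C)[CH:3]=[CH:2][CH:8]=[CH:5]1`, ring atom C5 carries the trimethylsilyl group and one hydrogen, and its neighbour C9 carries the ethoxy group. On the left, C9 is doubly bonded to C3, and C2 is doubly bonded to C8. On the right, C9 carries both groups, and the double bonds lie at C3-C2 and C5-C8.

Which bonds must change? Si4-C5 breaks and Si4-C9 forms. C9-C3 drops to a single bond, C3-C2 rises to a double bond, C2-C8 drops to a single bond, and C5-C8 rises to a double bond.

As drawn, from left to right, this step is a [1,5]-sigmatropic shift of a silyl group around a cyclopentadiene ring.

What might one foresee from these structures? Long, polarizable bonds and low-lying empty orbitals should let silicon bridge C5 and C9. The forecaster expected this bridging to keep the barrier down. The ethoxy group on the receiving carbon should ease the shift slightly further.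

And the energy of the step? The forecaster reasoned that conjugation of the ethoxy group with the diene would stabilise the reactant. That conjugation should be gone in the product, and two large groups on one tetrahedral carbon should cost some energy as well. The forecaster concluded that the step would run uphill, with a barrier above the reaction energy.

How high is the saddle point, then? What follows is electronic energy at ωB97M-V/def2-TZVP on geometries from B3LYP-D3(BJ)/def2-SVP in the gas phase wherever nothing else is named, with each barrier counted from the reactant at its lowest located minimum. The calculation arrives at a barrier in electronic energy above the reactant at its lowest located minimum at ωB97M-V/def2-TZVP//B3LYP-D3(BJ)/def2-SVP in the gas phase that comes to 21.4 kcal/mol. The blind forecast of 15.0 kcal/mol for the barrier in electronic energy above the reactant at its lowest located minimum at ωB97M-V/def2-TZVP//B3LYP-D3(BJ)/def2-SVP in the gas phase came out 6.4 kcal/mol too low.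

What happens to this number as the kind of energy changes? The first step along that ladder brings a barrier in electronic energy with zero-point energy above the reactant at its lowest located minimum at ωB97M-V/def2-TZVP//B3LYP-D3(BJ)/def2-SVP in the gas phase that comes to 21.0 kcal/mol. The enthalpy of activation is the enthalpy difference between the saddle point and the reactant: electronic energy plus zero-point energy plus the thermal terms at constant pressure. The computed value is a barrier in enthalpy above the reactant at its lowest located minimum at ωB97M-V/def2-TZVP//B3LYP-D3(BJ)/def2-SVP in the gas phase that comes to 20.6 kcal/mol. The free energy comes next, with a barrier in free energy (harmonic, 1 atm) above the reactant at its lowest located minimum at ωB97M-V/def2-TZVP//B3LYP-D3(BJ)/def2-SVP in the gas phase that comes to 21.4 kcal/mol. Treating the low modes gives a barrier in free energy (low modes after Grimme, 1 atm) above the reactant at its lowest located minimum at ωB97M-V/def2-TZVP//B3LYP-D3(BJ)/def2-SVP in the gas phase that comes to 21.6 kcal/mol. The standard state comes in with a barrier in free energy (harmonic, 1 M) above the reactant at its lowest located minimum at ωB97M-V/def2-TZVP//B3LYP-D3(BJ)/def2-SVP in the gas phase that comes to 21.4 kcal/mol. Both changes at once give a barrier in free energy (low modes after Grimme, 1 M) above the reactant at its lowest located minimum at ωB97M-V/def2-TZVP//B3LYP-D3(BJ)/def2-SVP in the gas phase that comes to 21.6 kcal/mol.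

What do other functionals make of the same geometries? The barrier in electronic energy above the reactant at its lowest located minimum in the gas phase, always with the saddle point and the minima on both sides as optimised at B3LYP-D3(BJ)/def2-SVP, comes to 22.7 kcal/mol at B3LYP-D3(BJ)/def2-SVP, 20.4 kcal/mol at M06-2X/def2-TZVP, 20.9 kcal/mol at PBE0-D3(BJ)/def2-SVP and 21.4 kcal/mol at ωB97M-V/def2-TZVP. In electronic energy in the gas phase, the change from B3LYP-D3(BJ)/def2-SVP to M06-2X/def2-TZVP//B3LYP-D3(BJ)/def2-SVP lowers the barrier, counted from the reactant at its lowest located minimum, by 2.3 kcal/mol. Beside that, in electronic energy in the gas phase, the change from B3LYP-D3(BJ)/def2-SVP to PBE0-D3(BJ)/def2-SVP//B3LYP-D3(BJ)/def2-SVP lowers the barrier, counted from the reactant at its lowest located minimum, by 1.8 kcal/mol.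

Does a continuum medium move the barrier? Going from the gas phase to a conductor-like polarizable continuum model of acetonitrile at B3LYP-D3(BJ)/def2-SVP, in electronic energy, moves the barrier, counted from the reactant at its lowest located minimum, by 0.1 kcal/mol, which counts as about the same, and going from the gas phase to the SMD (solvation model based on density) continuum model of acetonitrile at B3LYP-D3(BJ)/def2-SVP, in electronic energy, moves the barrier, counted from the reactant at its lowest located minimum, by 0.1 kcal/mol, which counts as about the same. Going from the gas phase to a conductor-like polarizable continuum model of toluene at B3LYP-D3(BJ)/def2-SVP, in electronic energy, moves the barrier, counted from the reactant at its lowest located minimum, by 0.1 kcal/mol, which counts as about the same, and going from the gas phase to the SMD (solvation model based on density) continuum model of toluene at B3LYP-D3(BJ)/def2-SVP, in electronic energy, moves the barrier, counted from the reactant at its lowest located minimum, by 0.2 kcal/mol, which counts as about the same.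

Where does the step lead? The step costs an 8.0 kcal/mol reaction energy in electronic energy between the minima at the two ends of the path at ωB97M-V/def2-TZVP//B3LYP-D3(BJ)/def2-SVP in the gas phase. The calculation also shows an 8.2 kcal/mol reaction energy in electronic energy between the minima at the two ends of the path at B3LYP-D3(BJ)/def2-SVP in the gas phase. The last figure is an 11.5 kcal/mol reaction energy in electronic energy between the separate, relaxed molecules of the two sides at ωB97M-V/def2-TZVP//B3LYP-D3(BJ)/def2-SVP in the gas phase. The blind forecast of 3.0 kcal/mol for the reaction energy in electronic energy between the separate, relaxed molecules of the two sides at ωB97M-V/def2-TZVP//B3LYP-D3(BJ)/def2-SVP in the gas phase came out 8.5 kcal/mol too low.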